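I start with the drawing: `CCC(=O)[C@@H:6]([O:8][CH:7]=[CH2:5])[CH:1]=[CH2:9]`. C6 is the centre of it. It carries a propanoyl group, the ether oxygen O8 and the vinyl carbon C1. O8 links C6 to C7. C7 is double-bonded to the methylene end C5. C1 is double-bonded to the methylene end C9. So I have a chain of six atoms: C5, C7, O8, C6, C1, C9. Its two ends can reach each other. I commit to that.

C5-C9 forms. O8-C6 breaks. C7-O8 rises to a double bond, and an aldehyde stands at that end. C6-C1 rises to a double bond, next to the ketone carbonyl. C5-C7 drops to a single bond. C1-C9 drops to a single bond. I write the whole step down: `CCC(=O)[C@@H:6]([O:8][CH:7]=[CH2:5])[CH:1]=[CH2:9]>>CCC(=O)/[CH:6]=[CH:1]\[CH2:9][CH2:5][CH:7]=[O:8]`.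

Where is the fork, then? The bonds are the same on every path. The paths differ by name. The six reacting atoms form a ring at the transition state, and that ring is a boat or a chair. The double bond between C6 and C1 comes out Z or E in the product: `CCC(=O)/C=C\CCC=O` or `CCC(=O)/C=C/CCC=O`. That gives me four paths: boat Z-alkene, boat E-alkene, chair Z-alkene, chair E-alkene.

The forecaster reasoned that a chair would keep the partial bonds staggered. It reasoned that a boat would bring the ends into an eclipsed arrangement. The forecaster expected that both chair paths would lie below both boat paths. Within each shape the forecaster reasoned that a pseudo-equatorial acyl group on C6 would give the E-alkene. It reasoned that a pseudo-axial acyl group would give the Z-alkene and would carry a penalty in both shapes. The forecaster judged that the boat Z-alkene path would carry both penalties. The forecaster expected that the chair E-alkene path would have the lowest barrier, then the chair Z-alkene path, then the boat E-alkene path, then the boat Z-alkene path.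

Barriers are counted from the reactant at its lowest located minimum; unless something else is named they are given in electronic energy, in the gas phase, at ωB97M-V/def2-TZVP//B3LYP-D3(BJ)/def2-SVP. The blind forecast that the barriers would rise in the order the chair E-alkene path, the chair Z-alkene path, the boat E-alkene path and the boat Z-alkene path does not hold: in rising order of the barrier in electronic energy above the reactant at its lowest located minimum at ωB97M-V/def2-TZVP//B3LYP-D3(BJ)/def2-SVP in the gas phase: the chair Z-alkene path, 31.6 kcal/mol; the chair E-alkene path, 32.8 kcal/mol; the boat Z-alkene path, 36.8 kcal/mol, and the boat E-alkene path, 36.9 kcal/mol, about the same.

I put the two chair paths side by side. The barrier in electronic energy above the reactant at its lowest located minimum at ωB97M-V/def2-TZVP//B3LYP-D3(BJ)/def2-SVP in the gas phase of the chair E-alkene path lies 1.2 kcal/mol above that of the chair Z-alkene path. I note the verdict on that pair: the chair Z-alkene path is favoured over the chair E-alkene path, of the paths computed. Then I hold the alkene fixed and change the shape. The barrier in electronic energy above the reactant at its lowest located minimum at ωB97M-V/def2-TZVP//B3LYP-D3(BJ)/def2-SVP in the gas phase of the chair Z-alkene path lies 5.2 kcal/mol below that of the boat Z-alkene path. Across all four I write down a range of 5.3 kcal/mol between the lowest and the highest value of the barrier in electronic energy above the reactant at its lowest located minimum at ωB97M-V/def2-TZVP//B3LYP-D3(BJ)/def2-SVP in the gas phase in the series. The product side has its own numbers. In rising order of the reaction energy in electronic energy between the separate, relaxed molecules of the two sides at ωB97M-V/def2-TZVP//B3LYP-D3(BJ)/def2-SVP in the gas phase: the boat E-alkene path, -19.1 kcal/mol, and the boat Z-alkene path, -19.1 kcal/mol, and the chair E-alkene path, -19.1 kcal/mol, and the chair Z-alkene path, -19.1 kcal/mol, about the same.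

Now I go inside the transition states. The bond orders are of Wiberg's kind, in the IAO basis, at B3LYP-D3(BJ)/def2-SVP.

How far has each bond come on the boat Z-alkene path? C5-C9 stands at 22% of its change in bond order at the transition state of the boat Z-alkene path, and O8-C6 stands at 59% of its change in bond order. At the transition state of the boat Z-alkene path, C5-C9 is less advanced than O8-C6. I also mark its place on the path: the transition state of the boat Z-alkene path is central.

I move to the other boat. C5-C9 stands at 22% of its change in bond order at the transition state of the boat E-alkene path, and O8-C6 stands at 61% of its change in bond order. Its place on the path comes next: the transition state of the boat E-alkene path is central.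

Now the chairs, one at a time. C5-C9 stands at 25% of its change in bond order at the transition state of the chair Z-alkene path, and O8-C6 stands at 54% of its change in bond order. I mark this one as well: the transition state of the chair Z-alkene path is early.

One path remains. C5-C9 stands at 24% of its change in bond order at the transition state of the chair E-alkene path, and O8-C6 stands at 54% of its change in bond order. At the transition state of the chair E-alkene path, O8-C6 is further along than C5-C9. The same question of place gets its answer here too: the transition state of the chair E-alkene path is early.

Now the distances at the transition state. I take up C5-C9. In rising order of the length of C5-C9 at the transition state: the chair Z-alkene path, 2.49 Å, and the chair E-alkene path, 2.50 Å, about the same; the boat E-alkene path, 2.57 Å, and the boat Z-alkene path, 2.59 Å, about the same. I do the same for O8-C6. In rising order of the length of O8-C6 at the transition state: the chair Z-alkene path, 1.90 Å; the chair E-alkene path, 1.94 Å; the boat Z-alkene path, 1.99 Å, and the boat E-alkene path, 2.01 Å, about the same.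

Does the C5-C9 distance at the transition state go along with the barrier here?

Among the four paths, in every pair that differs in both, the lower barrier in electronic energy above the reactant at its lowest located minimum at ωB97M-V/def2-TZVP//B3LYP-D3(BJ)/def2-SVP in the gas phase goes with the shorter C5-C9 distance at the transition state; in one further pair the barrier differs though that distance does not.

Now the O8-C6 distance.

Among the four paths, in every pair that differs in both, the lower barrier in electronic energy above the reactant at its lowest located minimum at ωB97M-V/def2-TZVP//B3LYP-D3(BJ)/def2-SVP in the gas phase goes with the shorter O8-C6 distance at the transition state.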